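The question: how high is the barrier of the step `C/[CH:3]=[CH:1]/[CH:9]=[CH2:2].O=C1C[C:5](=[CH2:4])C(=O)O1>>C[C@@H:3]1[CH:1]=[CH:9][CH2:2][CH2:4][C@:5]12CC(=O)OC2=O`, and on what does that number depend?

On the diene chain, C3 carries a methyl group, while C2 is a bare methylene end. On the other partner, C4 is likewise a bare methylene end, doubly bonded to C5. C5 sits in a five-membered ring that holds two carbonyl groups; it bears one of them directly and has a ring methylene on its other side. Two bonds form, C2-C4 and C3-C5, and they close a six-membered ring with C5 as a spiro centre. C9-C1 rises to a double bond, while C2-C9, C1-C3 and C4-C5 each drop to a single bond. The step drawn here, read from left to right, is a Diels-Alder reaction. The transition state is exo, with a ring of six reacting atoms.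

The forecaster reasoned, mistakenly, that a methylated diene and a mildly activated dienophile should give a barrier somewhat above that of the simplest parent reaction; such a pairing normally lowers the barrier. In the forecaster's view, a quaternary centre forming at C5 should add a further penalty. The forecaster expected a strongly downhill reaction because two carbon-carbon pi bonds would turn into two sigma bonds as the ring closed. The spiro carbon and the methyl group should trim that energy somewhat.

For the numbers that now come, barriers are counted from the separated molecules; unless something else is named they are given in electronic energy, in the gas phase, at ωB97M-V/def2-TZVP//B3LYP-D3(BJ)/def2-SVP. The answer to the question is a barrier of 14.9 kcal/mol in electronic energy above the separated molecules at ωB97M-V/def2-TZVP//B3LYP-D3(BJ)/def2-SVP in the gas phase. The blind forecast of 22.5 kcal/mol for the barrier in electronic energy above the separated molecules at ωB97M-V/def2-TZVP//B3LYP-D3(BJ)/def2-SVP in the gas phase was 7.6 kcal/mol too high.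

The count can also begin at the complex that the two partners form. That starting point gives a barrier of 19.8 kcal/mol in electronic energy above the complex of the two partners at ωB97M-V/def2-TZVP//B3LYP-D3(BJ)/def2-SVP in the gas phase. Counted from the complex of the two partners the barrier in electronic energy at B3LYP-D3(BJ)/def2-SVP in the gas phase is 6.5 kcal/mol higher than counted from the separated molecules. The depth of the complex is no sharp number here: in a double-zeta basis close partners borrow each other's basis functions, and that lowers both the complex and the transition state by a few kcal/mol against the separated molecules.

The next thing to vary is the level of theory. The barrier in electronic energy above the separated molecules in the gas phase, always with the saddle point and the minima on both sides as optimised at B3LYP-D3(BJ)/def2-SVP, comes to 7.3 kcal/mol at B3LYP-D3(BJ)/def2-SVP, 6.8 kcal/mol at B3LYP-D3(BJ)/6-31G(d), 5.5 kcal/mol at PBE0-D3(BJ)/def2-SVP and 14.9 kcal/mol at ωB97M-V/def2-TZVP. Taken one at a time, in electronic energy in the gas phase, the change from B3LYP-D3(BJ)/def2-SVP to B3LYP-D3(BJ)/6-31G(d)//B3LYP-D3(BJ)/def2-SVP moves the barrier, counted from the separated molecules, by 0.6 kcal/mol, which counts as about the same. Next, in electronic energy in the gas phase, the change from B3LYP-D3(BJ)/def2-SVP to PBE0-D3(BJ)/def2-SVP//B3LYP-D3(BJ)/def2-SVP lowers the barrier, counted from the separated molecules, by 1.8 kcal/mol.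

The continuum solvents come last. With acetonitrile, going from the gas phase to a conductor-like polarizable continuum model of acetonitrile at B3LYP-D3(BJ)/def2-SVP, in electronic energy, moves the barrier, counted from the separated molecules, by 0.1 kcal/mol, which counts as about the same, and going from the gas phase to the SMD (solvation model based on density) continuum model of acetonitrile at B3LYP-D3(BJ)/def2-SVP, in electronic energy, moves the barrier, counted from the separated molecules, by 0.1 kcal/mol, which counts as about the same. With toluene, going from the gas phase to a conductor-like polarizable continuum model of toluene at B3LYP-D3(BJ)/def2-SVP, in electronic energy, moves the barrier, counted from the separated molecules, by 0.1 kcal/mol, which counts as about the same, and going from the gas phase to the SMD (solvation model based on density) continuum model of toluene at B3LYP-D3(BJ)/def2-SVP, in electronic energy, moves the barrier, counted from the separated molecules, by 0.1 kcal/mol, which counts as about the same.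

The step leads to the spiro product `C[C@@H]1C=CCC[C@]12CC(=O)OC2=O`. The reaction has a -46.6 kcal/mol reaction energy in electronic energy between the separate, relaxed molecules of the two sides at ωB97M-V/def2-TZVP//B3LYP-D3(BJ)/def2-SVP in the gas phase. The blind forecast of -38.0 kcal/mol for the reaction energy in electronic energy between the separate, relaxed molecules of the two sides at ωB97M-V/def2-TZVP//B3LYP-D3(BJ)/def2-SVP in the gas phase was 8.6 kcal/mol too high. The path has a -41.7 kcal/mol reaction energy in electronic energy between the minima at the two ends of the path at ωB97M-V/def2-TZVP//B3LYP-D3(BJ)/def2-SVP in the gas phase. The same path carries a -37.7 kcal/mol reaction energy in electronic energy between the minima at the two ends of the path at B3LYP-D3(BJ)/def2-SVP in the gas phase.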